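What can be read off the drawing? `n1c(-c2c(F)cccc2Cl)c(c(C)o1)C(=O)N(c1c(nc(Sc2ccccc2)c[c:9]1)Sc1ccccc1)C[CH:5]=[CH2:8]>>c1cc(Sc2c[c:9]3c(N(C[C@H:5]3[CH2:8])C(c3c(-c4c(Cl)cccc4F)noc3C)=O)c(Sc3ccccc3)n2)ccc1` On the left, C9 is the radical carbon of a pyridine ring, next to the ring carbon that carries the amide nitrogen. That nitrogen also bears the allyl group, whose internal carbon C5 is double-bonded to the terminal methylene C8, and a carbonyl group tied to an isoxazole ring. Two phenylthio groups sit on the same pyridine ring. Which bonds have to change? One bond forms, C5-C9, and C8-C5 becomes single. In the product the radical sits on C8.

What happens here is an attack of an aryl radical on an allyl group that closes a five-membered ring.

What could be expected from the structures alone? The forecaster reasoned that an aryl radical should be very reactive because its unpaired electron would not be delocalised into the ring. A strong new carbon-carbon single bond at the cost of an alkene pi bond should make the step strongly exothermic. The forecaster concluded that the transition state would be early and the intrinsic barrier low. Some cost was expected from the short tether, and the tether angles should distort to bring C5 into reach of C9. The forecaster thought the somewhat electrophilic pyridyl radical might lower the barrier slightly. The forming C5-C9 bond was expected to be long, though the ring constraint should shorten it a little compared with intermolecular additions.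

What does the saddle point look like? The computed structure shows C5-C9 at 2.36 Å at the transition state, and the product has C5-C9 measuring 1.52 Å at the path's product end. The blind forecast of 2.30 Å for C5-C9 at the saddle point is 0.06 Å shorter than the calculated value. And the alkene bond? The reactant shows C8-C5 at 1.32 Å in the path's first minimum, the transition state a C8-C5 distance of 1.34 Å at the transition state, and the product a C8-C5 distance of 1.49 Å at the path's product end.

How large is the barrier? Any answer needs its terms: energies are gas-phase electronic energy, measured from the reactant-side minimum. The source of the energies and geometries is OrbMol v2, which is a neural network potential. The computation shows a barrier of 3.6 kcal/mol. The blind forecast of 5.5 kcal/mol for the barrier lies 1.9 kcal/mol over the calculated value. What is the overall energy balance of the step? The computed balance is a reaction energy that comes to -35.6 kcal/mol from one end of the path to the other. The path started from a single starting conformer. The potential aims to copy ωB97M-V in def2-TZVPD.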